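`C/[CH:4]=[CH:9]/[CH2:1][Se@:7](C)=[O:5]>>C[C@@H:4]([CH:9]=[CH2:1])[O:5][Se:7]C`

`C[Se@@:7](=[O:5])[CH2:1]/[CH:9]=[CH:4]/c1ccccc1Cl>>C[Se:7][O:5][C@H:4](c1ccccc1Cl)[CH:9]=[CH2:1]`

The two reactions shown share their class: either one, taken from left to right as drawn, is a [2,3]-sigmatropic rearrangement of an allylic sulfoxide or selenoxide (the Mislow-Evans type).

Both reactions share one set of labelled atoms, C4, C9, C1, Se7 and O5, and the same bond changes among them. On the left-hand side of each stands an allylic selenoxide: Se7 carries a methyl group, is doubly bonded to O5 and is joined through C1 to C9, which is doubly bonded to C4. On the right-hand side of each stands a molecule in which O5 links C4 to Se7, and C4 bears a vinyl group made of C9 and C1, with C1 as its methylene end. The right-hand side has a bond that the left-hand side lacks: C4-O5 forms. C1-Se7 breaks. C9-C1 rises to a double bond, C4-C9 drops to a single bond, and Se7-O5 drops to a single bond. The one group changed is the one on C4: a methyl group in the methyl member, a 2-chlorophenyl group in the 2-chlorophenyl member. On each side it sits directly on C4, an atom whose bonds change. In the 2-chlorophenyl member, the chlorine stands on the ring carbon next to the one bonded to C4.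

The structures of reactants and products were optimised once, in the gas phase, and both media use them; neither the kind of energy nor the level changes: each number is an electronic reaction energy at B3LYP-D3(BJ)/def2-SVP; both reaction energies are defined alike: the difference between the reactant and the product, each at its lowest located minimum, with the left-hand side subtracted; lower means more negative or less positive, and a lower member is named only where the two differ by more than 1.0 kcal/mol. The reaction energies in the gas phase are -17.6 kcal/mol (the methyl member) and -15.9 kcal/mol (the 2-chlorophenyl member); the difference comes to 1.7 kcal/mol, and the lower value belongs to the methyl member. In a conductor-like polarizable continuum model of toluene, -15.3 kcal/mol is computed as the reaction energy of the methyl member, -13.2 kcal/mol as that of the 2-chlorophenyl member, so that the methyl member lies 2.1 kcal/mol lower. On paper, the 2-chlorophenyl member's reaction forwards and the methyl member's backwards add up to an exchange, whose energy is the 2-chlorophenyl member's reaction energy less the methyl member's. The methyl member's reaction energy shifts by +2.3 kcal/mol between the gas phase and the conductor-like model of toluene; the 2-chlorophenyl member's shifts by +2.7 kcal/mol; with its sign, the difference is +1.7 kcal/mol before and +2.1 kcal/mol after the change, 0.4 kcal/mol apart. The count for this class covers 66 pairs built from 59 reactions: the median shift of a reaction energy is 2.4 kcal/mol in size, the median change of a difference 0.2 kcal/mol; eight in ten differences change by 0.5 kcal/mol or less; ranking is possible in the gas phase for 39 pairs: in the conductor-like model of toluene the ranking comes out the same in 29, opposite in none, too close to call in 10; the pairs counted for the class include this pair. For one more pair from the class, the difference in the gas phase serves as the estimate in the conductor-like model of toluene, to within 0.5 kcal/mol eight times out of ten; the lower member stays the lower in 29 of 39 pairs that can be ranked; one reaction energy alone shifts by 2.4 kcal/mol in the median, at least double the 0.2 kcal/mol of a difference; the counts compare one setting with the other and give no verdict on the continuum model. For this pair the rule is off by 0.4 kcal/mol, a miss within the 0.5 kcal/mol that covers eight pairs in ten; the methyl member stays the lower member, in the gas phase and in the conductor-like model of toluene.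

How often such an estimate holds was counted on some computed cases of the class; for further cases it may hold less often.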